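Which bonds change in `O=[C:5]([N:6]=[N+:9]=[N-:8])[C:1]1(c2ccccn2)CC1>>[N:8]#[N:9].O=[C:5]=[N:6][C:1]1(c2ccccn2)CC1`, and what barrier does the calculation give for this step? C1-N6 has to be made, and C1-C5 and N6-N9 have to be broken. As drawn, from left to right, this step is a Curtius rearrangement.

The reactant `[N-:8]=[N+:9]=[N:6][C:5](=O)[C:1]1(c2ccccn2)CC1` is an acyl azide. C5 is its carbonyl carbon: it carries the oxygen by a double bond, and C1 and N6 by single bonds. N6 opens the azide chain. It is double-bonded to N9, which bears the formal positive charge, and N9 is double-bonded to N8, the terminal atom, which bears the formal negative charge. C1 has four carbon neighbours. One is C5. Two are the methylene groups that close a three-membered ring with C1. The fourth belongs to a six-membered pyridine ring, joined through the ring carbon next to the ring nitrogen.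

One molecule gives two. C1-C5 breaks and C1-N6 forms, which places the ring carbon C1 on the nitrogen N6 in the same step. N6-N9 breaks, and N9 and N8 leave as the neutral molecule `[N:8]#[N:9]`, dinitrogen, in which N9-N8 is drawn as a triple bond. C5-N6 rises to a double bond, which gives C5 two double bonds, one to the oxygen and one to N6: the second product, `O=[C:5]=[N:6][C:1]1(c2ccccn2)CC1`, is an isocyanate standing on C1. Both products carry zero formal charge on every atom, and the three-membered ring and the pyridine ring are drawn as in the reactant.

Gas phase, electronic energies, barriers from the reactant at its lowest located minimum; the geometries come from B3LYP-D3(BJ)/def2-SVP. +0.2 kcal/mol: by so much this step's barrier moves from B3LYP/def2-SVP, 38.4 kcal/mol, to B3LYP-D3(BJ)/def2-SVP, 38.6 kcal/mol. Of its class 203 steps are computed alike: for them that move has a median of +0.3 kcal/mol, and eight of ten lie between -0.2 kcal/mol and +0.6 kcal/mol: this step lies inside that span. A small median move, +0.3 kcal/mol: on a next step of this class computed alike allow for 0.5 kcal/mol around the barrier at B3LYP/def2-SVP with the median added: so near the sum came to the barrier at B3LYP-D3(BJ)/def2-SVP in eight of ten or more of these steps. Held against this step: the sum, 38.7 kcal/mol, lies 0.1 kcal/mol from the barrier at B3LYP-D3(BJ)/def2-SVP, 38.6 kcal/mol: inside the allowance. On the same geometries the more reliable ωB97M-V/def2-TZVP gives this step a barrier of 29.7 kcal/mol.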